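Read from left to right, the step is drawn as `COC(=O)c1ccc([C:9]#[N+:2][CH-:3][C:1](C(F)(F)F)=[O:8])cc1>>COC(=O)c1ccc(-[c:9]2[n:2][cH:3][c:1](C(F)(F)F)[o:8]2)cc1`. As drawn, from left to right, this step is a ring closure of a C-acyl nitrile ylide to an oxazole.

C9, at one end of the reacting chain, carries a benzene ring, and the para position of that ring holds the methyl ester group. C1, at the other end of the chain, carries the trifluoromethyl group and is the carbon of a carbonyl group whose oxygen is O8. N2 and C3 stand between these two carbons, and C3 bears one hydrogen. The molecule on the left is a single species with a formal plus charge on N2 and a formal minus charge on C3; its five reacting atoms form an open chain, running from C9 through N2, C3 and C1 to O8. The molecule on the right is also a single species, made of the same atoms and drawn with no formal charges. It holds a five-membered ring with one oxygen, one nitrogen and three carbons. One bond is new on the product side: C9-O8, which joins the two ends of the chain and closes the ring. No bond between two atoms is gone. In one drawing of the ring with its bonds written out, C9-N2, triple on the left, drops to a double bond. C1-O8 drops to a single bond, and C3-C1 rises to a double bond. C9 is now the ring carbon bonded to both N2 and O8.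

A reaction energy here is the product side's energy less the reactant side's, taken between the reactant and the product, each at its lowest located minimum; the class is one in which one molecule becomes another; the geometries, the harmonic frequencies and the energies all come from one level, B3LYP-D3(BJ)/def2-SVP in the gas phase; for the free energies every species is an ideal gas at 1 atm and 298.15 K; the entropy term is minus the temperature times the change of entropy, product side less reactant side, a plus sign for entropy lost. This step has an electronic reaction energy of -38.6 kcal/mol; in free energy it stands at -34.1 kcal/mol: a correction of +4.5 kcal/mol. Zero-point energy and thermal enthalpy give +1.4 kcal/mol of the correction, the entropy term +3.1 kcal/mol. Over all 17,607 computed steps in which one molecule becomes another, whatever their class, none larger than 26 non-hydrogen atoms, the median of the corrections is +0.1 kcal/mol and four in five fall between -1.6 kcal/mol and +3.1 kcal/mol; without a class to go by, the rule by the count of molecules gives the estimate: the electronic reaction energy itself, with a margin of 3.0 kcal/mol. Among 54 counted steps of this class the median correction is +4.0 kcal/mol; +2.9 kcal/mol to +4.7 kcal/mol holds four in five; this step lies inside that range. The class's own rule puts the reaction energy in free energy of a further step of the class at its electronic reaction energy plus 4.0 kcal/mol, margin 1.1 kcal/mol, which is that range's greatest distance from the median and holds at least four in five of the counted corrections; what the margin covers is the correction's spread, not the error of a reaction energy. Here the rule by the count of molecules leaves -38.6 kcal/mol as it stands, and the calculation gives -34.1 kcal/mol: a gap of 4.5 kcal/mol, outside that rule's margin of 3.0 kcal/mol. The class's rule yields -38.6 kcal/mol plus 4.0 kcal/mol, that is -34.6 kcal/mol, and leaves 0.5 kcal/mol to the computed -34.1 kcal/mol: inside the class's margin of 1.1 kcal/mol; here the class's rule comes nearer. With the geometries unchanged, a better level, ωB97M-V/def2-TZVP, gives this step an electronic reaction energy of -47.2 kcal/mol.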